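`N#C[C:1]#[N+:4][O-:2].O=C1C=CC(=O)[CH:7]=[C:9]1Br`

I start with the ring. Five atoms carry the whole event: C1, N4 and O2 from one molecule, C9 and C7 from the other. At the transition state these reacting atoms form a ring of five.

Now the molecules. The three-atom piece is `N#C[C:1]#[N+:4][O-:2]`. C1 bears a cyano group and is drawn with a triple bond to N4. N4 carries the formal positive charge, O2 the formal negative one. The other molecule is `O=C1C=CC(=O)[CH:7]=[C:9]1Br`, a six-membered ring with two carbonyl groups and two ring double bonds. I pick out the double bond that matters. C9 bears the bromine, C7 bears a hydrogen. The second ring double bond has no label and stays as drawn.

What has to happen? I read it off the product, `N#C[C:1]1=[N:4][O:2][C@:9]2(Br)C(=O)C=CC(=O)[C@H:7]12`. C1-C7 forms. O2-C9 forms. C1-N4 drops to a double bond. C7-C9 drops to a single bond. That closes a new five-membered ring, joined to the six-membered one along the line from C7 to C9. Bromine stays on C9 and hydrogen stays on C7.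

My questions are these. Where do the atoms stand at the reactant end of the path? Do the two new bonds change in one go or in turn? Where does the transition state lie? How high is the barrier? What does the product end look like?

I need two conventions before any number. One is for how bonds are counted: by bond order is meant the Wiberg bond order in the IAO basis. The other is for energies: the level is B3LYP-D3(BJ)/def2-SVP in the gas phase and the energies are given in electronic energy, unless something else is named; a barrier is counted from the complex of the two partners.

I go to the reactant end. What I look at there is the pair of gaps, C1 to C7 and O2 to C9. In the calculation, at 2% of the stretch of the path in which the bonds change the electronic energy at B3LYP-D3(BJ)/def2-SVP in the gas phase is 8.9 kcal/mol above the complex of the two partners, with C1-C7 at 2.48 Å (bond order 0.07), O2-C9 at 2.62 Å (0.05).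

Next I want the top of the path. Its position comes out of the computed path: the transition state lies at 28% of the stretch of the path in which the bonds change. Then the height. The saddle point stands for a barrier in electronic energy above the complex of the two partners at B3LYP-D3(BJ)/def2-SVP in the gas phase that comes to 15.0 kcal/mol. A single-point energy on the same geometry yields a barrier in electronic energy above the complex of the two partners at ωB97M-V/def2-TZVP//B3LYP-D3(BJ)/def2-SVP in the gas phase that comes to 17.0 kcal/mol.

Now the sequence of the two new bonds. I commit to asking it bond by bond. For the carbon-carbon bond, C1-C7 is half changed at 37% of the stretch of the path in which the bonds change. For the carbon-oxygen bond, O2-C9 is half changed at 64% of that stretch. As for the sequence, along the path O2-C9 lags behind C1-C7.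

One more question on the shape of the path. Is there a pause between the two closures? The computed path settles it: along the path the bonds change in one stage.

I move on to the product end. The same two distances are what I look at, now inside the closed ring. There, at 96% of the stretch of the path in which the bonds change the electronic energy at B3LYP-D3(BJ)/def2-SVP in the gas phase is 20.1 kcal/mol below the complex of the two partners, with C1-C7 at 1.53 Å (bond order 0.94), O2-C9 at 1.58 Å (0.83).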